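The reactant `[CH3:4]/[CH:9]=[C:1](\[CH:2]=[CH:3]\c1ccccc1)C(F)(F)F` carries a trifluoromethyl group on C1 and a phenyl ring on C3, while C4 is a methyl carbon bonded to C9 and bears H4. The step as drawn is `FC(F)(F)[C:1](=[CH:9]/[CH3:4])/[CH:2]=[CH:3]/c1ccccc1>>FC(F)(F)/[C:1]([CH:9]=[CH2:4])=[CH:2]/[CH2:3]c1ccccc1`. The step drawn here, read from left to right, is a [1,5]-sigmatropic hydrogen shift. The H4-C3 bond forms and the H4-C4 bond breaks. C4-C9 and C1-C2 each rise to a double bond, while C9-C1 and C2-C3 each drop to a single bond.

What has to be known before any number? First, what these groups might do to the climb. The forecaster reasoned that making and breaking a carbon-hydrogen bond would be intrinsically demanding. It reasoned that the phenyl ring should stabilize radical-like character at C3. The trifluoromethyl group on C1 should lower the energy of the delocalized array somewhat. A rotation about C1-C2 would cost energy and partly offset those gains. The forecaster reasoned that the product would lose the phenyl conjugation. It expected a loss of alkene substitution too, and that should leave the product above the reactant.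

Which energy is meant, and counted from where? What follows is electronic energy at ωB97M-V/def2-TZVP on geometries from B3LYP-D3(BJ)/def2-SVP in the gas phase wherever nothing else is named, with each barrier counted from the reactant at its lowest located minimum.

How high is the saddle point, then? The calculation finds a barrier of 39.0 kcal/mol in electronic energy above the reactant at its lowest located minimum at ωB97M-V/def2-TZVP//B3LYP-D3(BJ)/def2-SVP in the gas phase. Concerning that height, the blind forecast of 34.0 kcal/mol for the barrier in electronic energy above the reactant at its lowest located minimum at ωB97M-V/def2-TZVP//B3LYP-D3(BJ)/def2-SVP in the gas phase was 5.0 kcal/mol too low.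

But is a bare electronic figure the one to trust? Zero-point motion comes next, and with it the step shows a barrier of 36.2 kcal/mol in electronic energy with zero-point energy above the reactant at its lowest located minimum at ωB97M-V/def2-TZVP//B3LYP-D3(BJ)/def2-SVP in the gas phase. Enthalpy has its own entry, a barrier of 35.4 kcal/mol in enthalpy above the reactant at its lowest located minimum at ωB97M-V/def2-TZVP//B3LYP-D3(BJ)/def2-SVP in the gas phase. The next quantity is the reversible work of taking the reactant to the saddle point at constant temperature and pressure, the one that enters the rate of the step. In the harmonic treatment the answer is a barrier of 37.1 kcal/mol in free energy (harmonic, 1 atm) above the reactant at its lowest located minimum at ωB97M-V/def2-TZVP//B3LYP-D3(BJ)/def2-SVP in the gas phase. What about the handling of the soft vibrations? Here the answer is a barrier of 37.1 kcal/mol in free energy (low modes after Grimme, 1 atm) above the reactant at its lowest located minimum at ωB97M-V/def2-TZVP//B3LYP-D3(BJ)/def2-SVP in the gas phase. And the standard state? Here stand a barrier of 37.1 kcal/mol in free energy (harmonic, 1 M) above the reactant at its lowest located minimum at ωB97M-V/def2-TZVP//B3LYP-D3(BJ)/def2-SVP in the gas phase and a barrier of 37.1 kcal/mol in free energy (low modes after Grimme, 1 M) above the reactant at its lowest located minimum at ωB97M-V/def2-TZVP//B3LYP-D3(BJ)/def2-SVP in the gas phase.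

Where does the step lead? The step ends with a 4.8 kcal/mol reaction energy in electronic energy between the minima at the two ends of the path at ωB97M-V/def2-TZVP//B3LYP-D3(BJ)/def2-SVP in the gas phase. It also has a 4.8 kcal/mol reaction energy in electronic energy between the separate, relaxed molecules of the two sides at ωB97M-V/def2-TZVP//B3LYP-D3(BJ)/def2-SVP in the gas phase. It further has a 7.5 kcal/mol reaction energy in electronic energy between the minima at the two ends of the path at B3LYP-D3(BJ)/def2-SVP in the gas phase. On this last question, the blind forecast of 6.0 kcal/mol for the reaction energy in electronic energy between the separate, relaxed molecules of the two sides at ωB97M-V/def2-TZVP//B3LYP-D3(BJ)/def2-SVP in the gas phase was 1.2 kcal/mol too high, which counts as a hit.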